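The chloro member: `C/[N:3]=[C:1](\C(F)(F)F)[O:4][c:7]1ccc(Cl)cc1>>C[N:3]([C:1](C(F)(F)F)=[O:4])[c:7]1ccc(Cl)cc1`

The nitro member: `C/[N:3]=[C:1](\C(F)(F)F)[O:4][c:7]1ccc([N+](=O)[O-])cc1>>C[N:3]([C:1](C(F)(F)F)=[O:4])[c:7]1ccc([N+](=O)[O-])cc1`

Each of the two reactions drawn here, read from left to right, is a Chapman rearrangement.

Same in both reactions: everything around the reacting atoms. C1 carries a trifluoromethyl group, is double-bonded to N3 and single-bonded to O4. N3 has a methyl group as its other substituent. O4 links C1 to C7, a carbon of a benzene ring. That makes each reactant an aryl imidate, with the four reacting atoms in the row N3, C1, O4, C7.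

Bond changes, the same for the chloro member and the nitro member: C7-N3 forms and C7-O4 breaks, which hands the ring from oxygen to nitrogen. O4-C1 rises to a double bond, and C1-N3 drops to a single bond. The trifluoromethyl group stays on C1 and the methyl group stays on N3.

The one thing changed is the ring substituent. The chloro member has a chlorine atom on the ring carbon para to C7; the nitro member has a nitro group on that carbon. That carbon is three ring bonds from C7, with two ring carbons between them on either side. The group sits on no reacting atom and next to none; it is further off.

Products: each is a tertiary trifluoroacetamide. C1 is now the carbonyl carbon with O4 as its oxygen, and N3 bears the methyl group, C1 and the ring through C7. The chloro member ends with chlorine para to the nitrogen, the nitro member with the nitro group para to the nitrogen.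

Either member's barrier starts from the reactant at its lowest located minimum; two barriers that lie 1.0 kcal/mol or less apart count as too close to call; the numbers compared are electronic energies in the gas phase; the geometries come from B3LYP-D3(BJ)/def2-SVP for both levels.

The barriers at B3LYP-D3(BJ)/def2-SVP are 43.9 kcal/mol for the chloro member and 40.5 kcal/mol for the nitro member; the gap is 3.4 kcal/mol, and the lower barrier is the nitro member's.

At B3LYP-D3(BJ)/def2-TZVP the barrier is 42.1 kcal/mol for the chloro member and 39.2 kcal/mol for the nitro member: the nitro member has the lower one, by 2.9 kcal/mol.

The chloro member's barrier moves by -1.8 kcal/mol from B3LYP-D3(BJ)/def2-SVP to B3LYP-D3(BJ)/def2-TZVP, the nitro member's by -1.3 kcal/mol; the nitro member's barrier less the chloro member's makes a gap of -3.4 kcal/mol before the change and of -2.9 kcal/mol after, a move of 0.5 kcal/mol.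

With 178 pairs of 132 reactions of this class counted, a barrier's move has a median size of 0.6 kcal/mol, a gap's move one of 0.3 kcal/mol, and eight of ten gaps move by no more than 0.7 kcal/mol; counted over the 99 pairs whose gap is called at B3LYP-D3(BJ)/def2-SVP: the same order at B3LYP-D3(BJ)/def2-TZVP in 83, the other order in none, too close to call in 16; this pair is one of those counted.

When a further pair of the class is taken up, the gap at B3LYP-D3(BJ)/def2-SVP stands for the gap at B3LYP-D3(BJ)/def2-TZVP, give or take 0.7 kcal/mol in eight cases of ten; the barriers themselves move at least twice as far: 0.6 kcal/mol in the median against 0.3 kcal/mol; what is counted is how the change of level carries through a pair, not the error of either level.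

For this pair the gap's move is 0.5 kcal/mol: within the 0.7 kcal/mol of eight in ten; and the order stands: the lower barrier is the nitro member's at B3LYP-D3(BJ)/def2-SVP and at B3LYP-D3(BJ)/def2-TZVP.

How often such an estimate holds was counted on some computed cases of the class; for further cases it may hold less often.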